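On seeing `c1(/C=N/O[C@H]2C[N:1](CC2)C(C)C)c(OC)cccc1.c1c(ccc(c1)F)[CH2:2][Br:6]>>COc1ccccc1/C=N/O[C@@H]1CC[N@@+:1](C(C)C)([CH2:2]c2ccc(F)cc2)C1.[Br-:6]`, the forecaster reasoned that the lone pair on N1 should attack C2 and expel Br6. In kind, the step is a substitution of halide by a tertiary amine. In the substrate, N1 is a member of a five-membered ring and carries an isopropyl group. In the fluorobenzyl bromide, C2 is bonded to Br6 and to the fluorinated ring. In the product, N1 bears a positive formal charge and Br6 stands apart as bromide.

The forecaster reasoned that two neutral partners would have to develop separated charges, and that this should cost energy. It thought bromide would be a good leaving group. It reasoned that the benzylic position would stabilize the loosened carbon. The forecaster judged that the ring nitrogen would be a strong donor with a fairly exposed lone pair. Against these effects, the isopropyl group was thought to hamper the approach and add to the barrier. The forecaster also assumed that the oxime ether oxygen would slightly weaken the nitrogen as a nucleophile. It concluded with one figure for the free energy barrier.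

The forecaster expected C2-Br6 to be well stretched at the transition state, since charge would have to build on the bromine. It expected N1-C2 to be partly made and clearly longer than a finished ammonium bond. It reasoned that benzylic stabilization and the isopropyl group would keep that bond from being shorter.

Both geometries and energies rest on a neural network potential named OrbMol v2. Values are gas-phase free energy (low modes treated after Grimme, 298 K, 1 atm), measured from the partners' complex, where nothing else is named. For the step as drawn, the calculation arrives at a 29.6 kcal/mol barrier. The blind forecast of 20.0 kcal/mol for the barrier lay 9.6 kcal/mol too low. A single initial conformer stands behind the barrier.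

The optimised saddle point has an angle N1-C2-Br6 of 159° in the transition structure. Bond orders (Wiberg) and charges are from GFN2-xTB. The same structure carries a bond order of 0.35 for N1-C2 at the saddle and a bond order of 0.45 for C2-Br6.

On the side of the bromine, the computed structures have C2-Br6 at 1.97 Å at the path's reactant end and a C2-Br6 distance of 2.58 Å at the saddle point. The forecast of 2.55 Å for C2-Br6 proved 0.03 Å too short. On the side of the nitrogen, the corresponding structures show N1-C2 at 1.53 Å in the path's last minimum and an N1-C2 distance of 2.02 Å at the transition state. The guess of 2.10 Å for N1-C2 was 0.08 Å too long. The potential stands in for ωB97M-V with def2-TZVPD.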